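`COC(=O)C[c:10]1[n:8][n:6][cH:11][n:9][n:3]1.CO[C:5]#[CH:7]>>COC(=O)C[C@@:10]12[N:8]=[N:6][C@@H:11]([N:9]=[N:3]1)[CH:7]=[C:5]2OC`

`Br[c:10]1[n:8][n:6][cH:11][n:9][n:3]1.CO[C:5]#[CH:7]>>CO[C:5]1=[CH:7][C@@H:11]2[N:6]=[N:8][C@@:10]1(Br)[N:3]=[N:9]2`

Each of the two reactions drawn here, read from left to right, is a Diels-Alder reaction of an azine with an alkyne.

Common to the (methoxycarbonyl)methyl member and the bromo member are the alkyne and the ring skeleton of the azine. The alkyne carries a methoxy group on C5 and a hydrogen on C7. The azine is a tetrazine, a six-membered ring of four nitrogens and two carbons, in which C10 and C11 stand opposite each other and each is flanked by two nitrogens: N3 and N8 beside C10, N6 and N9 beside C11. C11 carries a hydrogen in both members. Two bonds form, C10-C5 and C11-C7, and no bond breaks as drawn. In the same step, C10-N3, C10-N8, N9-C11 and N6-C11 each drop to a single bond, while N3-N9 and N8-N6 each rise to a double bond. C5-C7 is drawn triple in the alkyne and double in the product. The one group that is changed sits on C10, an atom that gains a bond. In the (methoxycarbonyl)methyl member, C10 bears a methylene carbon attached to a methyl ester; in the bromo member, it bears a bromine atom. Each product is a bicyclic adduct with C10 and C11 as bridgeheads, joined by three two-atom bridges: N8-N6, N3-N9 and C5-C7. The changed group stays on C10, now bonded to C5, N3 and N8.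

At 1.0 kcal/mol or less a gap counts as too close to call; every barrier below is an electronic energy in the gas phase; the energies at both levels rest on the geometries optimised at B3LYP-D3(BJ)/def2-SVP; both members' barriers are counted from the separated molecules.

At M06-2X/def2-TZVP one finds a barrier of 17.3 kcal/mol for the (methoxycarbonyl)methyl member and of 16.0 kcal/mol for the bromo member, a gap of 1.3 kcal/mol with the bromo member as the lower.

At ωB97M-V/def2-TZVP, the (methoxycarbonyl)methyl member has a barrier of 16.7 kcal/mol and the bromo member one of 16.0 kcal/mol; with 0.7 kcal/mol between the two, the barriers are too close to call.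

Going from M06-2X/def2-TZVP to ωB97M-V/def2-TZVP, the barrier of the (methoxycarbonyl)methyl member moves by -0.6 kcal/mol, that of the bromo member by 0.0 kcal/mol; taken as the bromo member's barrier less the (methoxycarbonyl)methyl member's, the gap is -1.3 kcal/mol at M06-2X/def2-TZVP and -0.7 kcal/mol at ωB97M-V/def2-TZVP, a move of 0.6 kcal/mol.

Across 50 counted pairs of 50 reactions in this class, barriers move by 0.2 kcal/mol in the median, gaps by 0.3 kcal/mol, each taken without its sign; in eight of ten pairs the gap moves by 0.5 kcal/mol at most; the order that is called at M06-2X/def2-TZVP, in 21 pairs, stands at ωB97M-V/def2-TZVP in 17, is turned round in none and is too close to call in 4; the count takes in this pair too.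

With a further pair of the class in view, the gap at ωB97M-V/def2-TZVP is usually found within 0.5 kcal/mol of the gap at M06-2X/def2-TZVP; a barrier by itself moves by 0.2 kcal/mol in the median, no further than a gap (0.3 kcal/mol); these numbers are on the change of level alone, not on how true either level is.

Worked on this pair: a move of 0.6 kcal/mol, beyond the allowance of 0.5 kcal/mol; and the order that is called at M06-2X/def2-TZVP cannot be called at ωB97M-V/def2-TZVP.

How often such an estimate holds was counted on some computed cases of the class; for further cases it may hold less often.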